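Let us start at the board with the two molecules as drawn, `Cl[C:2]#[N+:1][N-:8]c1ccccc1` and `C[C:4]#[C:3]c1ccco1`. Look at the first one. C2 carries a chlorine atom and is triply bonded to N1, and N1 is joined to N8, which carries a phenyl ring. The formal positive charge sits on N1 and the formal negative charge on N8. Now the second one. C3 and C4 share a triple bond, C4 carries a methyl group, and C3 carries a furan ring.

What can these two do with each other? C2 and N8 are the ends of the chain, and C3 and C4 are the ends of the triple bond, so each end of the chain can reach a carbon and a ring of five atoms closes. In how many ways? You can write down two. On path 2, C2-C3 forms and N8-C4 forms. As a reaction, that is `Cl[C:2]#[N+:1][N-:8]c1ccccc1.C[C:4]#[C:3]c1ccco1>>C[c:4]1[n:8](-c2ccccc2)[n:1][c:2](Cl)[c:3]1-c1ccco1`. On path 1, C2-C4 forms and N8-C3 forms. Written out, that is `Cl[C:2]#[N+:1][N-:8]c1ccccc1.C[C:4]#[C:3]c1ccco1>>C[c:4]1[c:2](Cl)[n:1][n:8](-c2ccccc2)[c:3]1-c1ccco1`. The atoms in the new ring are the same on both paths, and only the pairing of the ends differs.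

What might you guess from the drawings alone? Here is how a forecaster argued. The forecaster reasoned that the strongest new interaction would be the one that C2 makes. It reasoned that C2 would seek the alkyne carbon with the larger empty-orbital coefficient. The forecaster thought that this coefficient would sit on C4 because the furan ring would draw part of that orbital onto itself. That pairing of C2 with C4 would be path 1. The forecaster judged that the electronic preference would decide. The forecaster expected that path 1 would lie below path 2 and guessed a size for the gap.

What follows is electronic energy at ωB97M-V/def2-TZVP on geometries from B3LYP-D3(BJ)/def2-SVP in the gas phase wherever nothing else is named, with each barrier counted from the separated molecules. Concerning the ordering of the two barriers, the blind forecast that path 1 would have the lower barrier holds: the barrier in electronic energy above the separated molecules at ωB97M-V/def2-TZVP//B3LYP-D3(BJ)/def2-SVP in the gas phase on path 1, 4.6 kcal/mol, is lower than that on path 2, 5.8 kcal/mol. The blind forecast of 2.5 kcal/mol for the gap by which path 1 would lie below the other, both barriers taken in electronic energy above the separated molecules at ωB97M-V/def2-TZVP//B3LYP-D3(BJ)/def2-SVP in the gas phase, came out 1.3 kcal/mol too large, which counts as a hit.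

Now follow each path to its saddle point. On both, the reacting atoms form a ring of five atoms at the transition state. Start with path 2, where the optimised structure has C2-C3 at 2.35 Å and N8-C4 at 2.53 Å at the transition state of path 2. Turn to path 1, where the corresponding structure has C2-C4 at 2.35 Å and N8-C3 at 2.71 Å at the transition state of path 1.

You need a measure for the next question, and here bond orders are Wiberg bond orders in the IAO basis, at B3LYP-D3(BJ)/def2-SVP. How far along are the new bonds? C2-C3 stands at 16% of its change in bond order at the transition state of path 2, and N8-C4 stands at 12% of its change in bond order. At the transition state of path 2, C2-C3 and N8-C4 are about equally far along. And on path 1? Here C2-C4 stands at 15% of its change in bond order at the transition state of path 1, and N8-C3 stands at 8% of its change in bond order. Where do these saddle points stand on the way to the products? The transition state is early in both paths.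

Put the two paths side by side now. In the calculation, path 1 is favoured over path 2, of the paths computed. Between the two saddle points, the barrier in electronic energy above the separated molecules at ωB97M-V/def2-TZVP//B3LYP-D3(BJ)/def2-SVP in the gas phase of path 1 lies 1.2 kcal/mol below that of path 2. What do the energies from the geometry step alone look like? The barrier in electronic energy above the separated molecules at B3LYP-D3(BJ)/def2-SVP in the gas phase on path 1, -0.3 kcal/mol, is lower than that on path 2, 2.1 kcal/mol.

Last, look at the two products, `Cc1c(-c2ccco2)c(Cl)nn1-c1ccccc1` from path 2 and `Cc1c(Cl)nn(-c2ccccc2)c1-c1ccco1` from path 1. In the first, the chlorine atom and the furan ring sit on neighbouring carbons. In the second, the chlorine atom and the methyl group do, and the furan ring sits next to the phenyl-bearing nitrogen. How do the two compare in energy? The reaction energy in electronic energy between the separate, relaxed molecules of the two sides at ωB97M-V/def2-TZVP//B3LYP-D3(BJ)/def2-SVP in the gas phase on path 2, -115.7 kcal/mol, is lower than that on path 1, -114.2 kcal/mol.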